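In `C[C@H](c1ccc(Cl)cc1)[CH:3]=[O+:2][BH3-:9]>>C[C@H](c1ccc(Cl)cc1)[CH2:3][O:2][BH2:9]`, the carbon C3 bears one hydrogen and stands next to a stereogenic carbon with a methyl group, a hydrogen and a para-chlorophenyl ring, while the oxygen O2 on C3 is bonded to B9, which carries three hydrogens, H9 among them. The step drawn here, read from left to right, is a hydride shift from boron to carbon in the Lewis adduct of a borane and a carbonyl compound. The reactant is the adduct of borane with an aldehyde: C3 and O2 are joined by a double bond, O2 bears a formal positive charge and B9 a formal negative charge. H9 passes from B9 to C3; B9-H9 breaks and H9-C3 forms. C3-O2 drops to a single bond. C3 then has four single bonds: to the former H9, to its own hydrogen, to O2 and to the stereogenic carbon, a methylene carbon in the product. Both formal charges are absent from that product, a neutral alkoxyborane in which O2 links C3 to B9 and B9 carries two hydrogens. Every barrier here is an electronic energy at B3LYP-D3(BJ)/def2-SVP; the structures are the gas-phase ones throughout, and a solvent model is laid on them in single-point calculations; barriers are heights above the reactant at its lowest located minimum. This step's barrier is 15.2 kcal/mol in the gas phase and 17.0 kcal/mol in a conductor-like polarizable continuum model of toluene, a shift of +1.8 kcal/mol with the change of medium. Looking at all 257 counted steps of this class, the same change of medium shifts the barrier by +1.5 kcal/mol in the median, and by +1.1 kcal/mol to +1.9 kcal/mol in eight of ten; this step is one of the counted; it lies within that span. As for a further step of this class, its barrier in the gas phase plus 1.5 kcal/mol stands for the one in the conductor-like model of toluene, the margin being 0.4 kcal/mol, the span's greatest distance from the median; the margin tells how well the one medium's barrier can stand in for the other's, nothing on the continuum model's accuracy. Carried out on this step, the rule gives 15.2 kcal/mol plus 1.5 kcal/mol, that is 16.7 kcal/mol; the barrier computed in the conductor-like model of toluene is 17.0 kcal/mol; the two lie 0.3 kcal/mol apart, inside the margin; had nothing been added, 1.8 kcal/mol would lie between the two.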